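`F[C:9]1=[C:3](c2ccccn2)[O:4][C:8](=[O:5])[C:10]1=[O:1]`

On the five-membered ring of the starting material, a fluorine sits on C9, and a pyridine ring sits on C3, joined through the carbon next to its nitrogen. C3 is bonded to the ring oxygen O4, and O4 to C8. C8 bears the carbonyl oxygen O5 and is bonded to C10, which bears the carbonyl oxygen O1. The reaction as drawn is `F[C:9]1=[C:3](c2ccccn2)[O:4][C:8](=[O:5])[C:10]1=[O:1]>>[O+:5]#[C-:8].F[C:9]([C:3](c1ccccn1)=[O:4])=[C:10]=[O:1]`. O4-C8 and C8-C10 break, and C8 leaves with O5 as carbon monoxide. In the open chain left behind, O4-C3 rises to a double bond, C9-C3 drops to a single bond, and C10-C9 rises to a double bond. The step drawn here, read from left to right, is a loss of carbon monoxide from a furan-2,3-dione to an alpha-oxoketene.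

The forecaster reasoned that the barrier would come from two ring bonds to C8 being stretched at once, and that the ring would lose its cyclic conjugation on the way. The forecaster judged that the fluorine on C9 would give little help in the transition state. The pyridine ring on C3 should give the emerging ketone some stabilisation. For the overall energy, the forecaster argued that two ring bonds would be traded for a ketene and the triple bond of carbon monoxide. The open-chain ketene was thought to be a reactive, less stabilised species. The new conjugation between ketone and pyridine should partly compensate, but the step was expected to cost energy on balance.

The setting, unless another is named: electronic energy, ωB97M-V/def2-TZVP//B3LYP-D3(BJ)/def2-SVP, the gas phase, with a barrier measured from the reactant at its lowest located minimum. The calculation finds a barrier that comes to 33.7 kcal/mol in electronic energy above the reactant at its lowest located minimum at ωB97M-V/def2-TZVP//B3LYP-D3(BJ)/def2-SVP in the gas phase. The blind forecast of 32.0 kcal/mol for the barrier in electronic energy above the reactant at its lowest located minimum at ωB97M-V/def2-TZVP//B3LYP-D3(BJ)/def2-SVP in the gas phase came out 1.7 kcal/mol too low, which counts as a hit.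

The first correction to the bare energy brings a barrier that comes to 30.4 kcal/mol in electronic energy with zero-point energy above the reactant at its lowest located minimum at ωB97M-V/def2-TZVP//B3LYP-D3(BJ)/def2-SVP in the gas phase. The next entry on the ladder is a barrier that comes to 31.3 kcal/mol in enthalpy above the reactant at its lowest located minimum at ωB97M-V/def2-TZVP//B3LYP-D3(BJ)/def2-SVP in the gas phase. Then comes a barrier that comes to 28.8 kcal/mol in free energy (harmonic, 1 atm) above the reactant at its lowest located minimum at ωB97M-V/def2-TZVP//B3LYP-D3(BJ)/def2-SVP in the gas phase.

The treatment of low modes after Grimme places each vibration's entropy between that of a harmonic oscillator and that of a free rotor, closer to the rotor the softer the vibration, while zero-point energy and enthalpy stay harmonic. With that treatment, the saddle point stands at a barrier that comes to 29.4 kcal/mol in free energy (low modes after Grimme, 1 atm) above the reactant at its lowest located minimum at ωB97M-V/def2-TZVP//B3LYP-D3(BJ)/def2-SVP in the gas phase. The standard state comes last, with a barrier that comes to 28.8 kcal/mol in free energy (harmonic, 1 M) above the reactant at its lowest located minimum at ωB97M-V/def2-TZVP//B3LYP-D3(BJ)/def2-SVP in the gas phase and a barrier that comes to 29.4 kcal/mol in free energy (low modes after Grimme, 1 M) above the reactant at its lowest located minimum at ωB97M-V/def2-TZVP//B3LYP-D3(BJ)/def2-SVP in the gas phase.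

Now for where the step leads. The step shows a reaction energy that comes to 27.6 kcal/mol in electronic energy between the minima at the two ends of the path at B3LYP-D3(BJ)/def2-SVP in the gas phase. It also has a reaction energy that comes to 20.9 kcal/mol in electronic energy between the minima at the two ends of the path at ωB97M-V/def2-TZVP//B3LYP-D3(BJ)/def2-SVP in the gas phase. It costs a reaction energy that comes to 22.8 kcal/mol in electronic energy between the separate, relaxed molecules of the two sides at ωB97M-V/def2-TZVP//B3LYP-D3(BJ)/def2-SVP in the gas phase. The blind forecast of 8.0 kcal/mol for the reaction energy in electronic energy between the separate, relaxed molecules of the two sides at ωB97M-V/def2-TZVP//B3LYP-D3(BJ)/def2-SVP in the gas phase came out 14.8 kcal/mol too low.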